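`CC[C@@:3]1(c2ccc(Cl)cc2)[CH2:7][C:8](=O)[O:5]1`

In the four-membered ring of the lactone, C3 carries an ethyl group and a para-chlorophenyl group, and its ring neighbour C7 is a methylene carbon with two hydrogens: `CC[C@@:3]1(c2ccc(Cl)cc2)[CH2:7][C:8](=O)[O:5]1>>CC[C:3](c1ccc(Cl)cc1)=[CH2:7].O=[C:8]=[O:5]`. As drawn, from left to right, this step is a loss of carbon dioxide from a beta-lactone ([2+2] cycloreversion to an alkene). The reactant `CC[C@@:3]1(c2ccc(Cl)cc2)[CH2:7][C:8](=O)[O:5]1` has C3, C7, the carbonyl carbon C8 and the ring oxygen O5 as its ring atoms, and C8 also bears an exocyclic carbonyl oxygen. With the ethyl group, the aryl ring, O5 and C7 as its four different substituents, C3 is a stereocentre in the reactant. The product side consists of two separate molecules, the alkene `[CH2:7]=[C:3](CC)c1ccc(Cl)cc1` and carbon dioxide `O=[C:8]=[O:5]`. Two ring bonds break, C7-C8 and C3-O5. These two bonds share no atom, and their loss divides the ring into two fragments, one holding C3 and C7, the other holding C8 and O5. In the first fragment, C3-C7 rises to a double bond, which gives the alkene a methylene end at C7 and places the ethyl and para-chlorophenyl groups on C3, now a trigonal carbon. In the second fragment, O5-C8 rises to a double bond, and C8 stands between two doubly bonded oxygens in carbon dioxide. The energies are electronic, in the gas phase; one set of geometries, optimised at B3LYP-D3(BJ)/def2-SVP, serves both levels; a reaction energy is the difference between the separate, relaxed molecules of the two sides. For this step the calculation gives a reaction energy of -11.8 kcal/mol at B3LYP/def2-SVP and of -7.5 kcal/mol at B3LYP-D3(BJ)/def2-SVP: a shift of +4.3 kcal/mol. Among the 172 steps counted for this class, the shift has a median of +4.2 kcal/mol, eight of ten from +3.4 kcal/mol to +4.8 kcal/mol; among those counted, this step lies inside that span. For a further step in this class, its reaction energy at B3LYP/def2-SVP plus 4.2 kcal/mol stands for the one at B3LYP-D3(BJ)/def2-SVP, usually to within 0.8 kcal/mol, that span's farthest reach from its median; that margin is on the change of level alone. Worked on this step, -11.8 kcal/mol plus 4.2 kcal/mol makes -7.6 kcal/mol; the value computed at B3LYP-D3(BJ)/def2-SVP is -7.5 kcal/mol; 0.1 kcal/mol apart, inside the margin.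

How often such an estimate holds was counted on some computed cases of the class; for further cases it may hold less often.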